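`CC[N+:4](=[CH2:3])[O-:6].C[C:7]#[C:8]Br>>CC[N:4]1[CH2:3][C:7](C)=[C:8](Br)[O:6]1`

`c1ccc([N+:4](=[CH2:3])[O-:6])cc1.C[C:7]#[C:8]Br>>C[C:7]1=[C:8](Br)[O:6][N:4](c2ccccc2)[CH2:3]1`

The two reactions drawn here belong to one class: read from left to right, each is a 1,3-dipolar cycloaddition of a nitrone to an alkyne.

Single change: the group on N4, ethyl in the ethyl member, phenyl in the phenyl member. That group is bonded directly to N4 through one of its own carbons and takes no new bond. N4 itself takes no new bond either, but it is one end of C3-N4, and its two neighbours, C3 and O6, are the atoms that do. Everything else is common to both members. In the nitrone, C3 is a methylene end double-bonded to N4, which carries the formal positive charge; O6 is single-bonded to N4 and carries the formal negative charge. The alkyne is a bromoalkyne: C7 bears a methyl group, C8 bears bromine, and C7-C8 is the triple bond. Two bonds form: C3-C7 and O6-C8. No bond breaks as drawn. C3-N4 drops to a single bond, and C7-C8 is a double bond in the product. Each product is a neutral ring of five atoms, running N4, C3, C7, C8, O6. N4 keeps its ethyl or phenyl group, C7 its methyl group and C8 its bromine.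

Which barrier is the lower is said only for gaps over 1.0 kcal/mol; all barriers here come from one level, B3LYP-D3(BJ)/def2-SVP, in the gas phase; one set of geometries, from B3LYP-D3(BJ)/def2-SVP, serves both kinds of energy, and the harmonic frequencies come from there too; the zero of both barriers is the separated molecules; the free energies are for 298.15 K, each molecule taken as an ideal gas at 1 atm; two freely moving molecules have become one body at the saddle point, which trades translation and rotation for vibration, and the free energy counts this trade where the electronic energy does not.

The ethyl member comes to a barrier of 10.2 kcal/mol in electronic energy, the phenyl member to one of 7.0 kcal/mol; the phenyl member's is the lower by 3.2 kcal/mol.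

In free energy the barrier is 22.8 kcal/mol for the ethyl member and 19.5 kcal/mol for the phenyl member, a gap of 3.3 kcal/mol with the phenyl member as the lower.

Going from electronic energy to free energy, the barrier of the ethyl member moves by +12.6 kcal/mol, that of the phenyl member by +12.5 kcal/mol; the gap, the phenyl member's barrier less the ethyl member's, goes from -3.2 kcal/mol to -3.3 kcal/mol: a move of 0.1 kcal/mol.

Taking the counted pairs of the class together, 264 pairs of 272 reactions, a gap moves by 0.5 kcal/mol in the median where a barrier moves by 13.4 kcal/mol (sizes alone), and by 0.9 kcal/mol or less in eight pairs of ten; 181 of the pairs have a gap that is called in electronic energy: in free energy the order is kept in 162 of these, turned round in none and too close to call in 19; the count holds this pair too.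

Where a further pair of the class comes in, the gap in electronic energy stands for the gap in free energy, give or take 0.9 kcal/mol in eight cases of ten; a barrier by itself moves by 13.4 kcal/mol in the median, at least twice as far as a gap (0.5 kcal/mol); the 0.9 kcal/mol comes from the spread of the gaps' moves and holds nothing of the error of the harmonic treatment.

The gap of this pair moves by 0.1 kcal/mol, which lies within the 0.9 kcal/mol of eight in ten; and the order stands: the lower barrier is the phenyl member's in electronic energy and in free energy.

How often such an estimate holds was counted on some computed cases of the class; for further cases it may hold less often.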